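`c1ccc(O[C:6]2=[CH:5]CCC[C@H:3]2[N:2]=[N+:7]=[N-:1])cc1`

The reactant carries two groups on neighbouring carbons of a six-membered carbocycle: a phenoxy group on the alkene carbon C6 and an azide group on the saturated carbon C3. The reaction as drawn is `c1ccc(O[C:6]2=[CH:5]CCC[C@H:3]2[N:2]=[N+:7]=[N-:1])cc1>>c1ccc(O[C:6]2=[CH:3]CCC[C@@H:5]2[N:1]=[N+:7]=[N-:2])cc1`. The step drawn here, read from left to right, is a [3,3]-sigmatropic shift of an allylic azide (Winstein rearrangement). The two sides of this step are mirror images of one molecule, which a drawing without stereo marks does not show: the step is degenerate. The ring of the reactant runs from C3 to C6, on to C5, and back to C3 through three methylene groups. C6 is joined by a double bond to C5, which bears one hydrogen and a ring methylene group. C3 bears one hydrogen, a ring methylene group and the azide chain, whose nitrogen atoms run N2, N7, N1: N2 is bonded to C3, N7 carries the formal positive charge, and N1 is the terminal atom with the formal negative charge. Read along the bonds, C5 and N1 are the two ends of the unit C5, C6, C3, N2, N7, N1. N1-C5 forms and N2-C3 breaks. C3-C6 rises to a double bond and C6-C5 drops to a single bond. In the product, C5 bears the azide group through N1, N2 is the terminal nitrogen with the formal negative charge, and C3 is an alkene carbon with one hydrogen. Both barriers are electronic energies in the gas phase, counted from the reactant at its lowest located minimum, on geometries from B3LYP-D3(BJ)/def2-SVP. 30.6 kcal/mol at B3LYP/def2-SVP, 27.8 kcal/mol at B3LYP-D3(BJ)/def2-SVP: this step's barrier moves by -2.8 kcal/mol between the two. The moves of 141 steps computed alike in its class have the median -2.5 kcal/mol; eight of ten moves range from -3.1 kcal/mol to -1.7 kcal/mol: this step lies inside that span. For a next step of this class computed alike, add the class's median to its barrier at B3LYP/def2-SVP and allow 0.8 kcal/mol either way for the barrier at B3LYP-D3(BJ)/def2-SVP: the sum lay that near in eight of ten or more of the steps counted. Taken as it is, this step's barrier at B3LYP/def2-SVP misses the one at B3LYP-D3(BJ)/def2-SVP by 2.8 kcal/mol; the median puts the sum at 28.1 kcal/mol, a distance of 0.3 kcal/mol: within the allowance. None of the 141 steps counted is this step.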